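Look at the structures as drawn, `O=[C:4]1[CH2:9][CH:7]=[C:8]1C1OCCO1>>O=[C:4]=[C:8](C1OCCO1)[CH:7]=[CH2:9]`, and start with the groups on the reacting atoms. What sits where in the reactant? C4 is the carbonyl carbon of a four-membered ring, and its ring neighbours are C8 and C9. C9 is a methylene group. C7 carries one hydrogen and is double-bonded to C8. C8 bears the substituent, a five-membered ring with two oxygen atoms, attached through the carbon that stands between those oxygens.

Which bond has to go? C4-C9 breaks, and the four-membered ring is gone. What must the others do? C4-C8 rises to a double bond, C7-C9 rises to a double bond, and C8-C7 drops to a single bond. C9 ends up as a methylene end, and the substituent stays on C8. The step drawn here, read from left to right, is an electrocyclic ring opening of a cyclobutenone to a vinylketene.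

The saddle point and the minima on both sides were optimised at B3LYP-D3(BJ)/def2-SVP, and every other level you meet today is a single point on those geometries. So you have three open questions. How high is the barrier at the geometry's own level? What do the other levels give? How far does each of them stand from the first value?

Now you need energies. Here the level is B3LYP-D3(BJ)/def2-SVP in the gas phase, energies are told in electronic energy and a barrier is measured from the reactant at its lowest located minimum, save where something else is named. How high is the climb? The calculation finds a barrier of 27.1 kcal/mol at B3LYP-D3(BJ)/def2-SVP in the gas phase, in electronic energy, above the reactant at its lowest located minimum. Keep the geometries, turn to another level, and you have a barrier of 27.6 kcal/mol at B3LYP/6-31G(d)//B3LYP-D3(BJ)/def2-SVP in the gas phase, in electronic energy, above the reactant at its lowest located minimum. The next single point brings a barrier of 25.3 kcal/mol at B3LYP-D3(BJ)/def2-TZVP//B3LYP-D3(BJ)/def2-SVP in the gas phase, in electronic energy, above the reactant at its lowest located minimum.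

What about the two ends of the path? For the ring opening as drawn, the geometry's own level has a reaction energy of -5.1 kcal/mol at B3LYP-D3(BJ)/def2-SVP in the gas phase, in electronic energy, between the reactant and the product, each at its lowest located minimum. The next level on the same minima comes with a reaction energy of -2.8 kcal/mol at B3LYP/6-31G(d)//B3LYP-D3(BJ)/def2-SVP in the gas phase, in electronic energy, between the reactant and the product, each at its lowest located minimum. Then you have a reaction energy of -6.9 kcal/mol at B3LYP-D3(BJ)/def2-TZVP//B3LYP-D3(BJ)/def2-SVP in the gas phase, in electronic energy, between the reactant and the product, each at its lowest located minimum.

Back to the barrier: how far does each single point stand from the geometry's own level? Take them in the same sequence. In electronic energy in the gas phase, the change from B3LYP-D3(BJ)/def2-SVP to B3LYP/6-31G(d)//B3LYP-D3(BJ)/def2-SVP moves the barrier, counted from the reactant at its lowest located minimum, by 0.5 kcal/mol: the two values count as about the same. Next, in electronic energy in the gas phase, the change from B3LYP-D3(BJ)/def2-SVP to B3LYP-D3(BJ)/def2-TZVP//B3LYP-D3(BJ)/def2-SVP lowers the barrier, counted from the reactant at its lowest located minimum, by 1.8 kcal/mol.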